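The step is drawn as `N#Cc1ccc([S@:9](=O)[O:8][CH2:3][CH:1]=[CH2:6])cc1>>N#Cc1ccc([S@@:9](=O)([CH2:6][CH:1]=[CH2:3])=[O:8])cc1`, and the groups at its reacting atoms can be read from that drawing. S9 carries a phenyl ring with a cyano group para to the sulfur, an unlabelled doubly bonded oxygen and the singly bonded O8, and it is a stereocentre as drawn. O8 leads on to C3, the methylene carbon of an allyl group.

The step drawn here, read from left to right, is a [2,3] rearrangement of an allyl sulfinate to an allyl sulfone.

C3 bears two hydrogens and is joined to C1, which bears one hydrogen and a double bond to the terminal methylene carbon C6. The allyl group is attached through C3 on the left of the drawing and through its other end on the right. In the same step, C6-S9 forms and C3-O8 breaks. C1-C3 rises to a double bond, C6-C1 drops to a single bond, and O8-S9 rises to a double bond. In the product, S9 bears the aryl ring, two doubly bonded oxygens and the methylene carbon C6, and C3 is now the terminal methylene carbon of the allyl group.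

Geometries from B3LYP-D3(BJ)/def2-SVP; on them electronic energies in the gas phase, barriers from the reactant at its lowest located minimum. At M06-2X/def2-TZVP this step's barrier is 38.0 kcal/mol, at ωB97M-V/def2-TZVP 36.7 kcal/mol: a move by -1.3 kcal/mol. For that change the class's median is -1.4 kcal/mol over 38 steps computed alike; eight of ten lie between -1.8 kcal/mol and -1.1 kcal/mol; this step lies inside that span. Take the barrier at M06-2X/def2-TZVP of a next step computed alike and add the median of its class; the barrier at ωB97M-V/def2-TZVP should lie within 0.4 kcal/mol of that: of the steps counted, eight of ten or more bear that out. If nothing is added, this step's barrier at M06-2X/def2-TZVP is 1.3 kcal/mol off the one at ωB97M-V/def2-TZVP; adding the median gives 36.6 kcal/mol and leaves 0.1 kcal/mol: within the allowance. This step is itself among the 38 steps counted.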